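At the reactant end of the path, before any bond has started to change, the structures are those of two partners. The reaction as drawn is `C[C:8]#[N+:9][CH2-:2].Fc1cc(F)cc(C[C:5]#[CH:7])c1>>C[C:8]1=[N:9][CH2:2][CH:7]=[C:5]1Cc1cc(F)cc(F)c1`. One partner, `C[C:8]#[N+:9][CH2-:2]`, has a methyl group on C8, a triple bond from C8 to N9, and a methylene end at C2 bound to N9. Its formal charges are plus on N9 and minus on C2. The other partner, `Fc1cc(F)cc(C[C:5]#[CH:7])c1`, is a terminal alkyne: C7 carries the hydrogen, and C5 carries a methylene group that links it to a benzene ring with two fluorine atoms, each meta to that methylene.

The step drawn here, read from left to right, is a 1,3-dipolar cycloaddition of a nitrile ylide to an alkyne.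

Two bonds form, C8-C5 and C2-C7. C5-C7 and C8-N9 are each drawn triple on the left and double on the right. The product as drawn, `C[C:8]1=[N:9][CH2:2][CH:7]=[C:5]1Cc1cc(F)cc(F)c1`, holds a five-membered ring with one nitrogen atom in it and carries no formal charge. Read around that ring, the atoms run C8, N9, C2, C7, C5 and back to C8. The methyl group stays on C8, C5 bears the methylene with the fluorinated ring, and C2 is a methylene between N9 and C7. What the drawing leaves open is the height of the barrier, the place of the transition state on the path and the extent of bond change there.

For all that comes next, here the level is B3LYP-D3(BJ)/def2-SVP in the gas phase, energies are told in electronic energy and a barrier is measured from the complex of the two partners, save where something else is named. Likewise, the charges are IAO charges and the bond orders are of Wiberg's kind, in the IAO basis. Attention belongs on two pairs of atoms: C8 with C5, and C2 with C7. 2% of the way along the stretch of the path in which the bonds change, the electronic energy at B3LYP-D3(BJ)/def2-SVP in the gas phase lies 6.2 kcal/mol above the complex of the two partners; C8-C5 measures 2.73 Å (bond order 0.06), C2-C7 measures 2.83 Å (0.06).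

Where does the transition state lie? The transition state comes at 28% of the stretch of the path in which the bonds change. How high does it stand? The calculation finds a barrier that comes to 10.1 kcal/mol above the complex of the two partners, in electronic energy at B3LYP-D3(BJ)/def2-SVP in the gas phase. Right beside it stands a barrier that comes to 11.4 kcal/mol above the complex of the two partners, in electronic energy at ωB97M-V/def2-TZVP//B3LYP-D3(BJ)/def2-SVP in the gas phase. How far have the two forming bonds come at that point? The two forming bonds have made 20% of their change in bond order at the transition state, on average: by that measure (under 40% early, over 60% late) it is early; where it lies on the way, in per cent of the stretch, is another measure. Along the path the bonds change in one stage.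

Another place to look is C5 and C7, each with its new partner. 49% of the way along the stretch of the path in which the bonds change, the electronic energy at B3LYP-D3(BJ)/def2-SVP in the gas phase lies 1.8 kcal/mol above the complex of the two partners; C8-C5 measures 2.24 Å (bond order 0.47), C2-C7 measures 2.18 Å (0.53). From the point at 49% of that stretch the energy has 89.4 kcal/mol yet to fall to the minimum at the product end of the path. The step carries a -87.6 kcal/mol reaction energy between the minima at the two ends of the path, in electronic energy at B3LYP-D3(BJ)/def2-SVP in the gas phase.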